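Read across `CC(=O)[N:9]1[CH2:6][CH:7]=[C:2]1c1ccc(F)cc1>>CC(=O)/[N:9]=[C:2](\c1ccc(F)cc1)[CH:7]=[CH2:6]`, one bond has to break, N9-C6, and the drawing marks no bond that forms between atoms standing apart. Three neighbouring bonds change as well. N9-C2 rises to a double bond, C7-C6 rises to a double bond, and C2-C7 drops to a single bond. The step drawn here, read from left to right, is a ring opening of N-acyl-2-azetines to N-acyl-1-azadienes.

What is attached to these atoms? The reactant holds a four-membered ring. Its nitrogen, N9, carries an acetyl group besides its two ring bonds. C2 carries the fluorophenyl group, while C7 and C6 carry hydrogen. The breaking bond joins the nitrogen to the methylene end. Open for now: how far does N9-C6 stretch on the way to the saddle point, do the other three bonds keep pace with it, and what does the passage cost?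

How long does N9-C6 get? The calculation has N9-C6 measuring 1.48 Å at the reactant end of the path and N9-C6 measuring 2.04 Å at the transition state.

How much of that bond is left there? Charges are IAO charges and bond orders are Wiberg bond orders in the IAO basis, at B3LYP-D3(BJ)/def2-SVP. The saddle point holds N9-C6 with a bond order of 0.55 at the transition state. N9-C6 stands at 48% of its change in bond order.

What of the three bonds that change their order? The same structure shows N9-C2 with a bond order of 1.32, C7-C6 with a bond order of 1.35 and C2-C7 with a bond order of 1.43.

Which end of the breaking bond takes up the electrons? The calculation places -0.17 e on N9 at the reactant end of the path and -0.12 e on C6. Next come -0.27 e on N9 at the transition state and -0.11 e on C6.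

Where does this structure lie between the ring and the open chain? The transition state is central. Is there a stop along the way? The path has a single stage.

How high is the climb to that structure? What follows is electronic energy at ωB97M-V/def2-TZVP on geometries from B3LYP-D3(BJ)/def2-SVP in the gas phase, with each barrier counted from the reactant at its lowest located minimum, wherever nothing else is named. Level after level on the same structures (the saddle point and the minima on both sides, from B3LYP-D3(BJ)/def2-SVP), the barrier in electronic energy above the reactant at its lowest located minimum in the gas phase reads 35.6 kcal/mol at B3LYP-D3(BJ)/def2-SVP, 39.5 kcal/mol at M06-2X/def2-TZVP, 37.9 kcal/mol at PBE0-D3(BJ)/def2-TZVP, 38.5 kcal/mol at ωB97X-D/6-311+G(d,p) and 37.5 kcal/mol at ωB97M-V/def2-TZVP.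

Does a surrounding continuum change the height? At B3LYP-D3(BJ)/def2-SVP, in electronic energy, the SMD (solvation model based on density) continuum model of acetonitrile in place of the gas phase moves the barrier, counted from the reactant at its lowest located minimum, by 0.9 kcal/mol: the two values count as about the same. The test repeats with a second medium. At B3LYP-D3(BJ)/def2-SVP, in electronic energy, the SMD (solvation model based on density) continuum model of toluene in place of the gas phase moves the barrier, counted from the reactant at its lowest located minimum, by 0.8 kcal/mol: the two values count as about the same.

Where does the step end, once the ring has opened to `C=C/C(=N/C(C)=O)c1ccc(F)cc1`? The ring opening ends with a reaction energy of -9.5 kcal/mol at ωB97M-V/def2-TZVP//B3LYP-D3(BJ)/def2-SVP in the gas phase, in electronic energy, between the reactant and the product, each at its lowest located minimum.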